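In `C[O:1][C:3]#N.C/[CH:2]=[CH:6]/O>>C[O:1][CH:6](O)[CH:2](C)[C:3]#N`, the bonds to be made are C3-C2 and O1-C6, and the bond to be broken is O1-C3. The class of this step gathers steps that start from two molecules, drawn from a public data set and recomputed alike, in each of which, as here, a carbon-carbon bond forms, a carbon-oxygen bond forms, a carbon-oxygen bond breaks and a carbon-carbon double bond becomes a single bond. In the steps of one class the same bonds change and the same ones share an atom; the members have at most 10 non-hydrogen atoms. One molecule, `C[O:1][C:3]#N`, is methyl cyanate: O1 carries a methyl group and is singly bonded to C3, and C3 carries a nitrogen atom by a triple bond. Neither O1 nor C3 bears a hydrogen. The other molecule, `C/[CH:2]=[CH:6]/O`, is an enol in which a double bond joins C2 and C6. C2 bears a methyl group and one hydrogen, while C6 bears a hydroxyl group and one hydrogen. The methyl and hydroxyl groups are drawn trans across the double bond. At the saddle point, the reacting atoms O1, C3, C2 and C6 form a ring of four atoms. C6-C2 drops to a single bond. In the product, `C[O:1][CH:6](O)[CH:2](C)[C:3]#N`, C6 now bears the methoxy group through O1, together with the hydroxyl group and its hydrogen, and is a hemiacetal carbon. C2 now bears the cyano group through C3, together with its methyl group and hydrogen. Each of these two carbons has four different substituents. On geometries from B3LYP-D3(BJ)/def2-SVP throughout: electronic energies in the gas phase, with barriers from the separated molecules. At M06-2X/def2-TZVP this step's barrier is 41.7 kcal/mol, at ωB97M-V/def2-TZVP 38.0 kcal/mol: a move by -3.7 kcal/mol. For that change the class's median is -2.8 kcal/mol over 179 steps computed alike; eight of ten lie between -4.1 kcal/mol and -1.7 kcal/mol; this step lies inside that span. The barrier at M06-2X/def2-TZVP with the class's median added came within 1.3 kcal/mol of the barrier at ωB97M-V/def2-TZVP in eight of ten or more of these steps: allow for as much on a next step of the class. With nothing added this step's barriers at M06-2X/def2-TZVP and at ωB97M-V/def2-TZVP lie 3.7 kcal/mol apart; once the median is added the distance is 0.9 kcal/mol (the sum: 38.9 kcal/mol): within the allowance. This step is one of the 179 steps counted.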